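The bonds to be made and broken can be read from the reaction as drawn, `[CH:6]#[N+:3][S-:1].CC[C:9](C1CC1)=[O:8]>>CC[C@:9]1(C2CC2)[S:1][N:3]=[CH:6][O:8]1`. The step drawn here, read from left to right, is a 1,3-dipolar cycloaddition of a nitrile sulfide to a carbonyl group. C6-O8 and S1-C9 are the two bonds that form: C6-O8 joins the carbon end of the nitrile sulfide to the carbonyl oxygen, and S1-C9 joins its sulfur end to the carbonyl carbon. No pair of atoms bonded in the reactants is parted in the product. C6-N3 is drawn triple in the reactant and double in the product, and O8-C9 drops to a single bond. In the nitrile sulfide `[CH:6]#[N+:3][S-:1]`, C6 bears one hydrogen, N3 carries a formal positive charge, and S1 carries a formal negative charge. In the ketone `CC[C:9](=[O:8])C1CC1`, the carbonyl carbon C9 bears an ethyl group and a cyclopropyl group. The product `CC[C@@:9]1(C2CC2)[O:8][CH:6]=[N:3][S:1]1` has a new five-membered ring of S1, N3, C6, O8 and C9 and no formal charges, and C9 is now a stereocentre bearing S1, O8, the ethyl group and the cyclopropyl group. The two barriers are taken from the separated molecules; one level serves throughout, B3LYP-D3(BJ)/def2-SVP in the gas phase, for geometries and harmonic frequencies too; in this class two molecules meet at the saddle point. No vibration is ever at rest; what all of them keep at absolute zero is the zero-point energy, and its change enters the barrier. This step's barrier: 6.9 kcal/mol in electronic energy, 8.5 kcal/mol with zero-point energy; the correction is +1.6 kcal/mol. 49 steps counted for the class: a median correction of +1.2 kcal/mol, four in five between +0.9 kcal/mol and +1.8 kcal/mol; this step's correction lies inside that range. With 1.2 kcal/mol added, the electronic barrier met the barrier with zero-point energy within 0.6 kcal/mol in at least four of five counted steps; the same serves for a further step of the class. This step's own sum, 8.1 kcal/mol, misses the computed 8.5 kcal/mol by 0.4 kcal/mol: inside the margin.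

How often such an estimate holds was counted on some computed cases of the class; for further cases it may hold less often.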